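Which bonds have to be made and broken in `CC[CH:2]=[N+:9]=[N-:4].C[C:5](C)=[N:6]CC#N>>CC[C@@H:2]1[N:9]=[N:4][N:6](CC#N)[C:5]1(C)C`, and what does each molecule bring to the reacting atoms?

As drawn, from left to right, this step is a 1,3-dipolar cycloaddition of a diazo compound to an imine.

C2-C5 and N4-N6 are the two bonds that form. C2-N9 drops to a single bond, and C5-N6 drops to a single bond. On the left, the diazo compound is a chain of three atoms, C2, N9 and N4, with a formal positive charge on N9 and a formal negative charge on N4. C2 carries an ethyl group and one hydrogen. The imine beside it has a double bond between C5 and N6; C5 carries two methyl groups, and N6 carries a methylene group that ends in the cyano group. The right side holds one molecule, a ring of five atoms, three of them nitrogen and two of them carbon. In this product the formal charges are gone, and N6 is bonded to N4, C5 and the methylene carbon. C5 is bonded to C2, N6 and its two methyl groups. The drawing gives C2 a defined configuration.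

The comparison is of electronic energies in the gas phase; the two levels differ in how the energy is computed, not in the structures: the geometries are those of B3LYP-D3(BJ)/def2-SVP; each reaction energy is taken between the separate, relaxed molecules of the two sides.

The reaction energy of this step is -17.8 kcal/mol at B3LYP/def2-SVP, -26.6 kcal/mol at B3LYP-D3(BJ)/def2-SVP; the shift is -8.8 kcal/mol.

Over 68 counted steps of this class, the median shift is -7.8 kcal/mol, with eight of ten between -9.2 kcal/mol and -6.0 kcal/mol; among those counted, this step lies inside that span.

On a further step of the class, take 7.8 kcal/mol off the value at B3LYP/def2-SVP, and the result estimates that step's reaction energy at B3LYP-D3(BJ)/def2-SVP, give or take 1.8 kcal/mol, as far as that span reaches from the median; the margin tells how well the one level can stand in for the other in this class, not how accurate either is.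

Applied to this step, the rule turns -17.8 kcal/mol into -25.6 kcal/mol (less 7.8 kcal/mol); the calculation at B3LYP-D3(BJ)/def2-SVP has -26.6 kcal/mol; the difference, 1.0 kcal/mol, is inside the margin.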